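`COc1ccc([N+:6]([BH3-:8])=[CH2:3])cc1>>COc1ccc([N:6]([BH2:8])[CH3:3])cc1`

`FC(F)[N+:6]([BH3-:8])=[CH2:3]>>FC(F)[N:6]([BH2:8])[CH3:3]`

The two reactions drawn here belong to one class: read from left to right, each is a hydride shift from boron to carbon in the Lewis adduct of a borane and an imine.

The reacting core is the same in the 4-methoxyphenyl member and the difluoromethyl member. Nitrogen N6 carries a boron atom, B8, with three hydrogens, and a methylene carbon, C3, joined to N6 by a double bond; N6 has a formal positive charge and B8 a formal negative charge. H8 is one of the three hydrogens on B8. In both reactions the H8-C3 bond forms and the B8-H8 bond breaks, and C3-N6 drops to a single bond in the same step. The one group that is changed is the third substituent on N6. In the 4-methoxyphenyl member it is a benzene ring, bound to N6 through one ring carbon, with a methoxy group on the opposite ring carbon. In the difluoromethyl member it is a single carbon bearing two fluorines and one hydrogen. Each group stands directly on N6, the neighbour of both B8 and C3, and has no bond that forms or breaks. Each product is a neutral molecule in which N6 has three single bonds: to B8, now with two hydrogens, to C3, now a methyl carbon, and to the group of that member.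

Both members' barriers are counted from the reactant at its lowest located minimum; the barriers are given in electronic energy, all of them at B3LYP-D3(BJ)/def2-SVP; one set of geometries, from the gas phase, serves both media; a gap is called only where it is larger than 1.0 kcal/mol. In the gas phase, the 4-methoxyphenyl member has a barrier of 28.0 kcal/mol and the difluoromethyl member one of 24.3 kcal/mol; the difluoromethyl member's is the lower by 3.7 kcal/mol. The 4-methoxyphenyl member comes to a barrier of 30.9 kcal/mol in a conductor-like polarizable continuum model of acetonitrile, the difluoromethyl member to one of 26.6 kcal/mol; the difluoromethyl member's is the lower by 4.3 kcal/mol. Going from the gas phase to the conductor-like model of acetonitrile, the barrier of the 4-methoxyphenyl member moves by +2.9 kcal/mol, that of the difluoromethyl member by +2.3 kcal/mol; the gap, the difluoromethyl member's barrier less the 4-methoxyphenyl member's, goes from -3.7 kcal/mol to -4.3 kcal/mol: a move of 0.6 kcal/mol. Among 115 counted pairs that 80 reactions of the class form, a barrier's move has a median size of 2.7 kcal/mol, a gap's move one of 0.5 kcal/mol, and eight of ten gaps move by no more than 1.0 kcal/mol; counted over the 75 pairs whose gap is called in the gas phase: the same order in the conductor-like model of acetonitrile in 65, the other order in none, too close to call in 10; this pair is one of those counted. As for a further pair of this class, the estimate of the gap in the conductor-like model of acetonitrile is the gap in the gas phase, to within 1.0 kcal/mol in eight cases of ten; a barrier by itself moves by 2.7 kcal/mol in the median, at least twice as far as a gap (0.5 kcal/mol); how true the continuum model is lies outside these numbers. The gap of this pair moves by 0.6 kcal/mol, which lies within the 1.0 kcal/mol that covers eight cases of ten; the pair's order holds: the difluoromethyl member has the lower barrier in the gas phase and in the conductor-like model of acetonitrile.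

How often such an estimate holds was counted on some computed cases of the class; for further cases it may hold less often.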